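Which bonds have to be made and broken in `C[C:2]([CH3:1])=[CH:7]/[CH:3]=[N:8]/c1ccccc1Cl>>C[C:2](=[CH2:1])/[CH:7]=[CH:3]\[NH:8]c1ccccc1Cl`? The step drawn here, read from left to right, is a [1,5] sigmatropic shift of hydrogen from a methyl group, cis to the imine carbon and facing the lone pair of nitrogen, to the nitrogen of a 1-azadiene, giving a dienamine. The answer is one bond of each kind: H1-N8 forms and H1-C1 breaks. What are you looking at on the left? The reactant is an imine: C3 carries one hydrogen and is double-bonded to N8, and N8 carries a benzene ring with chlorine on the carbon next to the one joined to N8. C3 is also joined to C7, which has one hydrogen of its own and is double-bonded to C2. And what sits on C2? Two methyl groups: C1, which holds H1 and two further hydrogens, and an unlabelled one. Where do the double bonds go? C1-C2 rises to a double bond, C2-C7 drops to a single bond, C7-C3 rises to a double bond and C3-N8 drops to a single bond. In the product, C1 is a methylene end on C2, the new C7-C3 double bond is drawn with C2 and N8 cis, and N8 bears the former H1. The geometries come from B3LYP-D3(BJ)/def2-SVP; the barriers, electronic energies in the gas phase, count from the reactant at its lowest located minimum. From B3LYP/def2-SVP to B3LYP-D3(BJ)/def2-SVP this step's barrier goes from 26.2 kcal/mol to 25.3 kcal/mol: by -0.9 kcal/mol. That move has a median of -0.7 kcal/mol in its class (193 steps computed alike) and runs from -1.4 kcal/mol to -0.4 kcal/mol in eight of ten: this step lies inside that span. The B3LYP-D3(BJ)/def2-SVP barrier of a next step computed alike is estimated from its B3LYP/def2-SVP barrier by adding the class's median, and 0.7 kcal/mol is the allowance: the sum lay that near in eight of ten or more of the steps counted. By themselves this step's two barriers differ by 0.9 kcal/mol; once the median is added the distance is 0.2 kcal/mol (the sum: 25.5 kcal/mol): within the allowance. This step is one of the 193 steps counted.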